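We have two ring systems here, a bridged bicyclic ketone and a piperidine, joined by a short chain: `[CH2:8]1[CH2:1][CH:4]([CH3:5])[CH2:7][CH2:6][N:2]1[CH2:3][C@H]([C@@]12C(=O)C[C@@H](CC1)C2(C)C)O`. The bicycle is a six-membered carbocycle spanned by a one-carbon bridge that carries two methyl groups, and its ketone sits next to the bridgehead carbon that holds the chain. From that bridgehead, a carbon bearing the hydroxyl leads to C3, and C3 is bonded to N2 of the piperidine. We follow the ring C1-C8-N2-C6-C7-C4, with the methyl C5 on C4, across the ring from N2. The motion is a piperidine ring passing out of its chair. We track those six ring atoms from start to end, and both ends carry the same bonds. Both energies and geometries stem from OrbMol v2 (a neural network potential).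

The forecaster judged that the ring started in its worst chair, with the chain on nitrogen and the methyl both axial and each pressing against the axial hydrogens across the ring. The forecaster took the cost of reshaping a plain six-membered ring as a baseline and trimmed it a little for nitrogen's missing hydrogen and shorter bonds. The two axial groups pointed to opposite faces, the forecaster reasoned, and twisting would swing both outward, releasing much of the strain along the path. That release shortened the climb and the net uphill change, though not by the full strain, since some crowding remained in the transition region. The bicyclic ketone with its gem-dimethyl bridge was expected simply to rotate away and add little. The hydroxyl could donate a hydrogen bond to the nitrogen lone pair, and the forecaster thought that contact would stretch during the twist but largely survive. The forecaster settled on a barrier of middling size and a twist-boat only a little above the start.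

Now we turn to the calculation. C3 on N2 is axial and C5 on C4 is axial in the starting chair. A chair with an axial group need not be the lower of the ring's two chairs. A chair stands at the start and a twist-boat at the end. Gas-phase electronic energy is meant, measured from the first minimum. Leaving the chair, we climb a barrier of 8.9 kcal/mol. The barrier belongs to one initial conformer. On the barrier the forecaster said 8.0 kcal/mol, which is 0.9 kcal/mol too low. The end lies 3.9 kcal/mol above the start. The guess for the end minus the start, 2.0 kcal/mol, lay 1.9 kcal/mol too low. From the twist-boat, we need 5.0 kcal/mol for the reverse step. The total pucker of the ring reads 0.53 Å at the saddle point, against 0.54 Å in the chair and 0.74 Å in the twist-boat. In the chair the sum of the three bond angles at N2 is about 340°, at the transition state 335°, in the twist-boat about 340°. The potential was fitted to ωB97M-V with def2-TZVPD. We keep these figures tied to this one path, from this chair to this twist-boat. Other ways out of this chair, and the other chair, were not computed.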